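Question: for the rearrangement `C/[CH:4]=[CH:6]\C[C:9](=O)[CH:8]=O>>C[CH:4]([CH:8]=O)[CH:6]1C[C:9]1=O`, what would one foresee from the structures alone for the barrier, for the two new bonds and for the look of the transition state, and what does the calculation give?

The forecaster thought at once of a carbon-carbon single bond being added across an alkene. The drawn structures show what that involves. In the reactant `C/[CH:4]=[CH:6]\C[C:9](=O)[CH:8]=O`, the ketone carbon C9 is bonded to the aldehyde carbon C8, and one methylene group separates C9 from the alkene carbon C6. In the product `C[CH:4]([CH:8]=O)[CH:6]1C[C:9]1=O`, C9-C8 is broken, C8-C4 and C9-C6 are new bonds, and C6-C4 drops to a single bond. C9, C6 and the methylene carbon between them then make up a three-membered ring that carries a carbonyl group, and the four reacting atoms form a ring of four at the saddle point.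

The forecaster reasoned that the small carbonyl-bearing ring would be costly to build, and that the two carbonyl groups would give up their direct conjugation. It reasoned that the product should therefore stand well above the reactant. From this the forecaster concluded that the transition state would be late, looking like the product. The forecaster judged that adding a single bond across a double bond in one act would be electronically unfavourable. It thought that neither the methyl group nor the carbonyl oxygens would help much with the open-shell character that should develop as the breaking bond stretches. Some delocalisation onto oxygen was expected to keep the barrier from being prohibitive, though it should be a high one. Because it pictured a late saddle point, the forecaster expected both new bonds to be fairly short there. The forecaster argued that the ring-closing bond at the ketone carbon should be more advanced than the acyclic bond to the methyl-bearing carbon, so that C9-C6 should be the shorter of the two.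

Now the calculation, geometry first. The saddle point shows lengths of 1.93 Å for C9-C6 and 1.70 Å for C8-C4 and 1.89 Å for C9-C8 at the transition state. To judge how much each bond has changed, a definition is needed: charges are IAO charges and bond orders are Wiberg bond orders in the IAO basis, at B3LYP-D3(BJ)/def2-SVP on the data set's geometries. On the two new bonds: C9-C6 has made 26% of its change in bond order at the transition state, and C8-C4 has made 68% of its change in bond order. The forecast that C9-C6 would be the more advanced and the shorter of the two does not hold. For the bond that breaks, C9-C8 has made 50% of its change in bond order. The alkene bond shows a C6-C4 bond order of 1.14. Over the whole set, on average the three forming and breaking bonds stand at 48% of their change in bond order.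

For the energies a convention comes in: barriers are counted from the reactant as the data set optimised it on its own; unless something else is named they are given in electronic energy, in the gas phase, at B3LYP-D3/TZVP. The energies are the RGD1 data set's own, at B3LYP-D3/TZVP; the set assigned the saddle point to this reaction with a trained classifier and reports no path followed from it at a DFT level; bond orders and charges are ours, at B3LYP-D3(BJ)/def2-SVP on the data set's geometries. The calculation gives a barrier of 75.8 kcal/mol in electronic energy at B3LYP-D3/TZVP in the gas phase (above the reactant as the data set optimised it on its own). Between the two sides it gives a 19.8 kcal/mol reaction energy in electronic energy at B3LYP-D3/TZVP in the gas phase (between the molecules of the two sides, each as the data set optimised it on its own). For the way back it gives a 56.0 kcal/mol reverse barrier in electronic energy at B3LYP-D3/TZVP in the gas phase (above the product as the data set optimised it on its own).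

The verdicts, item by item. On the height of the barrier: the blind forecast of 70.0 kcal/mol for the barrier in electronic energy at B3LYP-D3/TZVP in the gas phase (above the reactant as the data set optimised it on its own) lies 5.8 kcal/mol under the calculated value. On the look of the saddle point: the blind forecast that the transition state would be late does not hold: this is a central transition state. On the ring-closing bond: the blind forecast of 2.00 Å for C9-C6 at the transition state is 0.07 Å longer than the calculated value and counts as a hit. On the acyclic bond: the forecast of 2.20 Å for C8-C4 is 0.50 Å longer than the calculated value.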